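The forecaster could see the structures on both sides of the step, the bonds that change, the level and the medium; it could see no number of the calculation. The step as drawn is `CCC(=O)[C:1]1=[C:8](C(F)(F)F)[O:7][C:4](=[O:5])[C:9]1=[O:10]>>CCC(=O)[C:1]([C:8](C(F)(F)F)=[O:7])=[C:9]=[O:10].[C-:4]#[O+:5]`. The step drawn here, read from left to right, is a loss of carbon monoxide from a furan-2,3-dione to an alpha-oxoketene. The reactant holds a five-membered ring. Its ring atoms run C1, C8, O7, C4, C9 and back to C1. C1 carries a propanoyl group and is joined to C8 by a double bond. C8 carries the trifluoromethyl group and is bound to the ring oxygen O7. C4 and C9 are adjacent carbonyl carbons, with O5 on C4 and O10 on C9. Two bonds break, O7-C4 and C4-C9, and both of them end at C4. C4 leaves with O5 as carbon monoxide. In the open product O7-C8 rises to a double bond, C1-C8 drops to a single bond and C9-C1 rises to a double bond, while in the carbon monoxide C4-O5 rises to a triple bond. C9 ends as the ketene carbon bearing O10, and O7 ends as the oxygen of a trifluoroacetyl group on C8.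

The forecaster reasoned that the two breaking bonds would behave very differently. The forecaster judged C4-C9 the weak one because it joined two adjacent carbonyl carbons, and it expected that bond to lengthen furthest. The forecaster judged O7-C4 a lactone bond with partial double-bond character, and it expected only a slight stretch there at the crest. The forecaster concluded that the transition state would be central overall. The forecaster argued that the trifluoromethyl group would make O7 a better leaving oxygen. The propanoyl group should help as well, through conjugation with the developing ketene at C9. Breaking two bonds of a ring and liberating the diatomic would still carry a cost, and that cost should set the height of the barrier.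

The optimised structures come next. The reactant end of the computed path has O7-C4 at 1.40 Å at the reactant end of the path, and the transition state has O7-C4 at 2.12 Å at the transition state. The forecast of 1.52 Å for O7-C4 is 0.60 Å shorter than the calculated value. The other bond to C4 has C4-C9 at 1.56 Å at the reactant end of the path and then C4-C9 at 2.05 Å at the transition state. The forecast of 2.05 Å for C4-C9 is exactly the calculated value and counts as a hit.

How far have these two bonds come at the transition state? By bond order is meant the Wiberg bond order in the IAO basis, by charge the IAO charge, at B3LYP-D3(BJ)/def2-SVP. In those terms the structure has an O7-C4 bond order of 0.21 at the transition state and a C4-C9 bond order of 0.38. O7-C4 has made 78% of its change in bond order, and C4-C9 has made 57% of its change in bond order. On average the two breaking bonds stand at 68% of their change in bond order, beside a synchronicity of 0.84 at the transition state. The blind forecast that the transition state would be central does not hold: the transition state is late. As for the sequence, along the path O7-C4 changes before C4-C9, and at the transition state, C4-C9 is less advanced than O7-C4. The path runs in one stage.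

The remaining ring bonds at this point show an O7-C8 bond order of 1.67 at the transition state, a C9-C1 bond order of 1.38 and a C1-C8 bond order of 1.17. The two carbonyl units have a C4-O5 bond order of 2.43 and a C9-O10 bond order of 1.96. The path takes O7 from a charge of -0.28 e on O7 at the reactant end of the path to a charge of -0.36 e on O7 at the transition state. C4 passes from a charge of 0.47 e on C4 at the reactant end of the path to a charge of 0.29 e on C4 at the transition state. C9 goes from a charge of 0.30 e on C9 at the reactant end of the path to a charge of 0.43 e on C9 at the transition state.

The height of the climb remains. Unless something else is named, an energy here is an electronic energy at ωB97M-V/def2-TZVP on geometries from B3LYP-D3(BJ)/def2-SVP in the gas phase, and a barrier is counted from the reactant at its lowest located minimum. For the whole step the calculation gives a reaction energy in electronic energy between the separate, relaxed molecules of the two sides at ωB97M-V/def2-TZVP//B3LYP-D3(BJ)/def2-SVP in the gas phase that comes to 4.6 kcal/mol. The effect of a surrounding medium comes from four continuum calculations. Going from the gas phase to a conductor-like polarizable continuum model of acetonitrile at B3LYP-D3(BJ)/def2-SVP, in electronic energy, raises the barrier, counted from the reactant at its lowest located minimum, by 1.5 kcal/mol. Going from the gas phase to the SMD (solvation model based on density) continuum model of acetonitrile at B3LYP-D3(BJ)/def2-SVP, in electronic energy, raises the barrier, counted from the reactant at its lowest located minimum, by 2.8 kcal/mol. Going from the gas phase to a conductor-like polarizable continuum model of toluene at B3LYP-D3(BJ)/def2-SVP, in electronic energy, moves the barrier, counted from the reactant at its lowest located minimum, by 0.9 kcal/mol, which counts as about the same. Going from the gas phase to the SMD (solvation model based on density) continuum model of toluene at B3LYP-D3(BJ)/def2-SVP, in electronic energy, raises the barrier, counted from the reactant at its lowest located minimum, by 1.7 kcal/mol. Five combinations of functional and basis set complete the energies. On the geometries optimised at B3LYP-D3(BJ)/def2-SVP, the saddle point's and those of the minima on both sides, the barrier in electronic energy above the reactant at its lowest located minimum in the gas phase comes to 26.4 kcal/mol at B3LYP-D3(BJ)/def2-SVP, 32.9 kcal/mol at PBE0-D3(BJ)/def2-SVP, 29.6 kcal/mol at PBE0-D3(BJ)/def2-TZVP, 31.7 kcal/mol at ωB97X-D/def2-SVP and 25.6 kcal/mol at ωB97M-V/def2-TZVP. The blind forecast of 30.0 kcal/mol for the barrier in electronic energy above the reactant at its lowest located minimum at ωB97M-V/def2-TZVP//B3LYP-D3(BJ)/def2-SVP in the gas phase lies 4.4 kcal/mol over the calculated value.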